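`N[CH:2]=[O:9].C=[CH:8][NH:6]N`

The bonds N6-C2, C8-O9, N6-C8 and C2-O9 are the ones to be made, broken or altered in `N[CH:2]=[O:9].C=[CH:8][NH:6]N>>C=[CH:8][O:9][C@H:2](N)[NH:6]N`. A class means here the same pattern of bonds that form, break or change their order, between the same elements; its members are steps of two public data sets, computed anew.

Two neutral molecules stand on the left. Formamide has at C2 a hydrogen, an amino group and a double bond to O9, and O9 carries no other substituent. Vinylhydrazine has at C8 a hydrogen, a double bond to a terminal methylene carbon and a single bond to N6; N6 in turn carries a hydrogen and a terminal amino group. Two bonds form and one breaks. N6-C8 breaks, and N6 is lost from the vinyl group. N6-C2 forms at the carbonyl carbon of formamide. C8-O9 forms at the carbonyl oxygen, and C2-O9 drops to a single bond. C2 and O9 remain bonded on both sides of the arrow, while N6 passes from one carbon to the other and C8 takes up O9 in its place. Every hydrogen stays on the atom that bears it on the left, and the amino group on C2, the amino group on N6 and the double bond at C8 stand outside the changes. At the saddle point the reacting atoms form a ring of four atoms, whose members are N6, C2, O9 and C8. The two molecules end as one open chain with no ring as drawn, in which O9 joins the vinyl group to C2, and C2 is a stereocentre bearing a hydrogen, an amino group, O9 and N6.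

Electronic energies in the gas phase, barriers from the separated molecules; both levels on geometries from B3LYP-D3(BJ)/def2-SVP. The barrier of this step: 56.9 kcal/mol at M06-2X/def2-TZVP; 55.7 kcal/mol at ωB97M-V/def2-TZVP; the move, -1.2 kcal/mol. Of its class 121 steps are computed alike: for them that move has a median of -1.0 kcal/mol, and eight of ten lie between -2.4 kcal/mol and -0.1 kcal/mol: this step lies inside that span. A next step of this class computed alike: its barrier at M06-2X/def2-TZVP plus the class's median, give or take 1.4 kcal/mol, is what to expect at ωB97M-V/def2-TZVP: it held in eight of ten or more of these steps. On this step itself 56.9 kcal/mol with the median added gives 55.9 kcal/mol, 0.2 kcal/mol from the 55.7 kcal/mol at ωB97M-V/def2-TZVP: within that allowance; without the median added the miss is 1.2 kcal/mol; this step is one of the 121 steps counted.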